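`C[C:9](N)=[O:4].C[O:7][C:2](C)(C)C`

O7-C9 has to form, C2-O4 has to form and C2-O7 has to break in this reaction: `C[C:9](N)=[O:4].C[O:7][C:2](C)(C)C>>C[O:7][C:9](C)(N)[O:4][C:2](C)(C)C`. Sorted by what happens to the bonds, this step stands with steps that start from two molecules, from a public data set, recomputed alike, in which likewise two carbon-oxygen bonds form, a carbon-oxygen bond breaks and a carbon-oxygen double bond becomes a single bond. The sorting looks at the changing bonds and at which of them share an atom, at nothing beyond in the molecules; the members hold up to 10 non-hydrogen atoms.

The amide `C[C:9](N)=[O:4]` is acetamide. Its carbonyl carbon C9 carries a methyl group and an amino group, and a double bond joins it to O4. The ether `C[O:7][C:2](C)(C)C` is methyl tert-butyl ether. Its oxygen O7 is bonded to a methyl group and to C2, a tertiary carbon carrying three methyl groups. Neither molecule has a formal charge as drawn, and none of the four reacting atoms carries a hydrogen. To a synthetic chemist's eye the drawing is a swap of partners on oxygen: the ether gives up its tertiary carbon and the amide's oxygen takes it on, in the same step. The methoxy oxygen finds a new carbon as well, C9, and C9-O4 drops to a single bond. At the saddle point the reacting atoms form a ring of four atoms. The two molecules end up as one, `C[O:7][C:9](C)(N)[O:4][C:2](C)(C)C`, in which C9 bears a methoxy group and a tert-butoxy group beside its methyl and amino groups, with four single bonds in all.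

The geometries come from B3LYP-D3(BJ)/def2-SVP; the barriers, electronic energies in the gas phase, count from the separated molecules. Between B3LYP/def2-SVP and B3LYP-D3(BJ)/def2-SVP this step's barrier moves by -7.4 kcal/mol: from 76.0 kcal/mol to 68.6 kcal/mol. Of its class 102 steps are computed alike: for them that move has a median of -4.5 kcal/mol, and eight of ten lie between -6.0 kcal/mol and -3.7 kcal/mol: this step lies under the lower end of that span. For a next step computed alike expect the barrier at B3LYP-D3(BJ)/def2-SVP within 1.5 kcal/mol of its barrier at B3LYP/def2-SVP plus the class's median: eight of ten or more of the counted steps lay inside. For this step the sum of 76.0 kcal/mol and the median is 71.5 kcal/mol; the barrier at B3LYP-D3(BJ)/def2-SVP is 68.6 kcal/mol, 2.9 kcal/mol away, outside the allowance; without the median the distance is 7.4 kcal/mol. This step belongs to the 102 steps counted.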